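In `Cl[C:4]#[CH:5].C1CO[BH:2]O1>>Cl/[CH:4]=[CH:5]/[B:2]1OCCO1`, the bonds to be made are C5-B2 and C4-H2, and the bond to be broken is B2-H2. As drawn, from left to right, this step is a hydroboration of an alkyne by a free monomeric borane, boron and hydrogen adding to one side over four centres. Two molecules stand on the left. Chloroethyne has a triple bond between C4, which carries the chlorine atom, and C5, which carries a hydrogen atom. The borane is a five-membered ring of B2, two oxygen atoms and two methylene carbons, and H2 is the one substituent on B2 outside that ring. One molecule stands on the right, an alkene with chlorine at one end and the boron ring at the other. C5-C4 is drawn there as a double bond. H2 passes from B2 to C4, which then carries chlorine and the former H2. C5 carries its hydrogen atom and B2, and B2 is bonded to C5 and the two ring oxygen atoms. Chlorine and B2 are drawn on opposite sides of the double bond. One set of geometries, optimised at B3LYP-D3(BJ)/def2-SVP, serves both levels; the comparison is of electronic energies in the gas phase; reaction energies are differences between the separate, relaxed molecules of the two sides. For this step the calculation gives a reaction energy of -62.5 kcal/mol at B3LYP-D3(BJ)/def2-SVP and of -59.1 kcal/mol at ωB97M-V/def2-TZVP: the reaction energy shifts by +3.4 kcal/mol. Among the 104 steps counted for this class, the same change of level shifts the reaction energy by +3.6 kcal/mol in the median, by +2.8 kcal/mol to +4.4 kcal/mol in eight of ten; this step, one of those counted, lies inside that span. On a further step of the class, its reaction energy at B3LYP-D3(BJ)/def2-SVP plus 3.6 kcal/mol stands for the one at ωB97M-V/def2-TZVP, with a margin of 0.8 kcal/mol, as far as that span reaches from the median; what the margin covers is the shift's spread among the counted steps, not the error of either level. For this step the rule yields -62.5 kcal/mol plus 3.6 kcal/mol, that is -58.9 kcal/mol, where ωB97M-V/def2-TZVP gives -59.1 kcal/mol; the difference, 0.2 kcal/mol, is inside the margin.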